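Let us put the step on the board and read it slowly: `N#[C:5]/[C:8](N)=[N:1]\[OH:3]>>N[C:8]#[N:1].N#[C:5][OH:3]`.

The forecaster thought of a fragmentation into two small fragments that each carry a triple bond. We can read the drawing along with it. On the left, O3 stands on N1 as a hydroxyl group, N1 is double-bonded to C8, and C8 carries an amino group and the cyano group, whose carbon is C5. On the right, O3 stands on C5 and C8-N1 is drawn as a triple bond. So O3-N1 breaks, O3-C5 forms and C8-C5 breaks.

The forecaster pictured O3 leaving N1 and swinging across to C5 in one event, with the C8-C5 bond dissolving. The four atoms O3, N1, C8 and C5 would then trace a ring at the transition state. The forecaster reasoned that such a ring would be orbitally awkward. The oxygen would have to bridge two atoms, and its lone pair should reach C5 only once that carbon bends out of linearity. The forecaster thought that the amino group would help as the nitrogen-oxygen bond stretches, and that forming a new triple bond would give a large driving force. It concluded that so much bond reorganization in a tight ring would still weigh on the barrier. The forecaster guessed a number for that barrier on these lines.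

For the transition state, the forecaster reasoned that O3-N1 would be stretched but not severed, and that O3-C5 would be only partly formed. It judged that the stretch of the breaking bond would be comparable to what the forming bond still lacks. The transition state should then sit midway between reactant and products, with C8-C5 partly broken as well.

Now we leave the structures and turn to the calculation. Energies are given in electronic energy at ωB97M-V/def2-TZVP//B3LYP-D3(BJ)/def2-SVP in the gas phase, unless something else is named, and a barrier is counted from the minimum at the reactant end of the path. Overall the step comes with a reaction energy in electronic energy between the minima at the two ends of the path at ωB97M-V/def2-TZVP//B3LYP-D3(BJ)/def2-SVP in the gas phase that comes to -24.1 kcal/mol. For the climb itself, the calculation gives a 63.1 kcal/mol barrier in electronic energy above the minimum at the reactant end of the path at ωB97M-V/def2-TZVP//B3LYP-D3(BJ)/def2-SVP in the gas phase. The blind forecast of 55.0 kcal/mol for the barrier in electronic energy above the minimum at the reactant end of the path at ωB97M-V/def2-TZVP//B3LYP-D3(BJ)/def2-SVP in the gas phase came out 8.1 kcal/mol too low.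

Next, the new bond to oxygen. The optimised structure at the far end of the path has O3-C5 at 1.28 Å at the product end of the path. The saddle point has O3-C5 at 1.55 Å at the transition state. The forecast of 1.85 Å for O3-C5 came out 0.30 Å too long.

We go over to the bond that oxygen leaves, which shows O3-N1 at 1.38 Å at the reactant end of the path and then O3-N1 at 1.88 Å at the transition state. The forecast of 1.75 Å for O3-N1 came out 0.13 Å too short, which counts as a hit. The carbon-carbon bond on the board shows C8-C5 at 1.45 Å at the reactant end of the path and then C8-C5 at 1.52 Å at the transition state.

The saddle point itself carries a single imaginary frequency of 684i cm-1. In that mode, O3-C5 makes up 47% of the stretching of the three forming and breaking bonds in the imaginary mode, O3-N1 makes up 45% of the stretching of the three forming and breaking bonds in the imaginary mode, and C8-C5 makes up 8% of the stretching of the three forming and breaking bonds in the imaginary mode.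

We want the electrons as well as the distances. The charges are IAO charges and the bond orders are of Wiberg's kind, in the IAO basis, at B3LYP-D3(BJ)/def2-SVP. The calculation places C5 with a charge of 0.11 e at the reactant end of the path and C5 with a charge of 0.20 e at the transition state. On the other partner of the new bond we read O3 with a charge of -0.40 e at the reactant end of the path and O3 with a charge of -0.37 e at the transition state.

The saddle point carries a bond order of 0.66 for O3-C5, a bond order of 0.58 for O3-N1 and a bond order of 0.86 for C8-C5. Beside them on the board we write a bond order of 1.72 for C8-N1. Turning these into progress, O3-C5 stands at 53% of its change in bond order, O3-N1 stands at 46% of its change in bond order, and C8-C5 stands at 17% of its change in bond order. On average the three forming and breaking bonds stand at 39% of their change in bond order. That brings us to the look of the saddle point: the blind forecast that the transition state would be central does not hold: the transition state is early.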